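How far does the barrier for this step change when I switch to another level of theory?

Look at the ring of atoms in which the bonds change: at the saddle point of `CC[O:7][N:9]=O.C[CH3:5]>>C[CH2:5][N:9]=O.CC[OH:7]`, C5, H5, O7 and N9 form a ring of four atoms. Read the two sides of the arrow atom by atom. On the left, O7 carries N9, and C5, in a separate molecule, carries H5. On the right, C5 carries N9 and O7 carries the former H5. So H5-C5 breaks and O7-N9 breaks, while C5-N9 forms and O7-H5 forms.

The structures were found at one level only. The saddle point and the minima on both sides were optimised at B3LYP-D3(BJ)/def2-SVP. Every other level you meet in this answer is a single point on those same geometries, so the atoms stay where that optimisation put them.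

That splits your question into three parts. Which way does the barrier shift at each other level, and by how much? How high does it stand at each one? And what becomes of the energy between the two sides of the arrow: does its sign stay the same?

What follows is electronic energy at B3LYP-D3(BJ)/def2-SVP in the gas phase wherever nothing else is named, with each barrier counted from the separated molecules.

Take the shifts one level at a time, and leave the barriers themselves for afterwards. One of the other levels keeps the basis set of the geometry's own level, so it comes at the start. In electronic energy in the gas phase, the change from B3LYP-D3(BJ)/def2-SVP to B3LYP/def2-SVP//B3LYP-D3(BJ)/def2-SVP raises the barrier, counted from the separated molecules, by 4.7 kcal/mol. The remaining two share a basis set with each other, and we take them one functional after the other. In electronic energy in the gas phase, the change from B3LYP-D3(BJ)/def2-SVP to M06-2X/def2-TZVP//B3LYP-D3(BJ)/def2-SVP raises the barrier, counted from the separated molecules, by 11.4 kcal/mol. For the last of the three, in electronic energy in the gas phase, the change from B3LYP-D3(BJ)/def2-SVP to ωB97M-V/def2-TZVP//B3LYP-D3(BJ)/def2-SVP raises the barrier, counted from the separated molecules, by 11.0 kcal/mol.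

With the shifts in hand, the barriers themselves can be written out in the same order, beginning with the geometry's own level. Keeping the structures of the saddle point and of the minima on both sides as B3LYP-D3(BJ)/def2-SVP gave them, the barrier in electronic energy above the separated molecules in the gas phase is 51.6 kcal/mol at B3LYP-D3(BJ)/def2-SVP, 56.3 kcal/mol at B3LYP/def2-SVP, 63.0 kcal/mol at M06-2X/def2-TZVP and 62.6 kcal/mol at ωB97M-V/def2-TZVP.

Now the remaining part of your question, the energy between the two sides of the arrow, again level by level in that order. The calculation returns a reaction energy of 2.9 kcal/mol in electronic energy between the separate, relaxed molecules of the two sides at B3LYP-D3(BJ)/def2-SVP in the gas phase. Next to that number stands a reaction energy of 3.2 kcal/mol in electronic energy between the separate, relaxed molecules of the two sides at B3LYP/def2-SVP//B3LYP-D3(BJ)/def2-SVP in the gas phase. The third entry is a reaction energy of -3.1 kcal/mol in electronic energy between the separate, relaxed molecules of the two sides at M06-2X/def2-TZVP//B3LYP-D3(BJ)/def2-SVP in the gas phase. The fourth entry is a reaction energy of -0.7 kcal/mol in electronic energy between the separate, relaxed molecules of the two sides at ωB97M-V/def2-TZVP//B3LYP-D3(BJ)/def2-SVP in the gas phase.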